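`C[C:8]#[N+:1][O-:3].C[C:7](c1ncco1)=[O:2]`

You asked: if only the group on C8 changes across these six reactions, what else changes along with the barrier?

In `C[C:8]#[N+:1][O-:3].C[C:7](c1ncco1)=[O:2]>>C[C:8]1=[N:1][O:3][C@@:7](C)(c2ncco2)[O:2]1` two bonds have to be made, C8-O2 and O3-C7. That is the methyl member, and the other five make the very same pair. No bond breaks outright as drawn. C8-N1 is drawn triple on the left and double on the right, and O2-C7 drops to a single bond. Let us walk around the product ring slowly. C8 keeps its group and is doubly bonded to N1; N1 is bonded to O3, O3 to C7, C7 to O2, and O2 back to C8. C7 starts with three neighbours and ends with four. At the transition state the reacting atoms form a ring of five atoms, and that holds for all six members.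

One molecule stays the same throughout: `C[C:7](c1ncco1)=[O:2]`. In it C7 carries a methyl group, the doubly bonded O2, and a five-membered ring holding one oxygen and one nitrogen. The other molecule is the one that varies, and it varies at one position only. The group on C8 sits directly on a reacting atom, inside the ring of five atoms, with the new bond to O2 on that same carbon.

Now sort the members by the atom attached to C8. In `C[C:8]#[N+:1][O-:3]`, `FC(F)(F)[C:8]#[N+:1][O-:3]` and `C=C[C:8]#[N+:1][O-:3]` that atom is a carbon. These are the methyl, trifluoromethyl and vinyl groups. The trifluoromethyl group has three fluorines on that carbon, and the vinyl group has a carbon-carbon double bond starting there. In `Br[C:8]#[N+:1][O-:3]` and `Cl[C:8]#[N+:1][O-:3]` the atom is a halogen, bromo in the one and chloro in the other. In `[CH:8]#[N+:1][O-:3]` C8 carries hydrogen alone. That gives three members with carbon, two with a halogen and one with hydrogen, and the ring size does nothing to separate them.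

The drawings leave some questions open. How high is the barrier for each member? Do the three groups of members stay together in that order? Which other quantity changes from member to member along with the barrier? We will take one quantity at a time.

For all the energies that come next, the level is ωB97M-V/def2-TZVP//B3LYP-D3(BJ)/def2-SVP in the gas phase and the energies are given in electronic energy, unless something else is named; a barrier is counted from the separated molecules. In rising order of the barrier in electronic energy above the separated molecules at ωB97M-V/def2-TZVP//B3LYP-D3(BJ)/def2-SVP in the gas phase: the chloro member, 9.8 kcal/mol; the methyl member, 11.1 kcal/mol, and the vinyl member, 11.2 kcal/mol, and the bromo member, 11.7 kcal/mol, about the same; the trifluoromethyl member, 14.6 kcal/mol; the hydrogen member, 15.8 kcal/mol. The six span a range of 6.0 kcal/mol between the lowest and the highest value of the barrier in electronic energy above the separated molecules at ωB97M-V/def2-TZVP//B3LYP-D3(BJ)/def2-SVP in the gas phase in the series. Look back at our three groups and find each of their members in that list.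

Next comes the energy of the whole reaction, from the two molecules to the ring. In rising order of the reaction energy in electronic energy between the separate, relaxed molecules of the two sides at ωB97M-V/def2-TZVP//B3LYP-D3(BJ)/def2-SVP in the gas phase: the chloro member, -44.8 kcal/mol; the bromo member, -41.5 kcal/mol; the trifluoromethyl member, -39.5 kcal/mol; the vinyl member, -38.4 kcal/mol, and the methyl member, -38.2 kcal/mol, about the same; the hydrogen member, -35.8 kcal/mol. Does the reaction energy go along with the barrier here?

Among the six members, in ten of the twelve pairs that differ in both, the lower barrier in electronic energy above the separated molecules at ωB97M-V/def2-TZVP//B3LYP-D3(BJ)/def2-SVP in the gas phase goes with the lower reaction energy between the separate, relaxed molecules of the two sides, in the other two with the higher.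

Now we move to the transition states themselves. For everything on bonds and atoms from here on, bond orders are Wiberg bond orders in the IAO basis and charges are IAO charges, at B3LYP-D3(BJ)/def2-SVP. How far have the two new bonds come at that point? The transition state is early in all six members, and the two forming bonds have made 30% of their change in bond order on average at the transition state of the methyl member. In another of the six, the two forming bonds have made 27% of their change in bond order on average at the transition state of the chloro member. Do the two new bonds share the change evenly? C8-O2 and O3-C7 are about equally far along at the transition state of the methyl member. Over all six, in rising order of the synchronicity at the transition state: the trifluoromethyl member, 0.74; the hydrogen member, 0.84; the bromo member, 0.90, and the chloro member, 0.90, and the vinyl member, 0.91, and the methyl member, 0.94, about the same.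

The varied group stands on C8. The next thing to ask about is the charge on that atom, starting from the reactants. In rising order of the charge on C8 at the reactant end of the path: the hydrogen member, -0.17 e, and the bromo member, -0.16 e, about the same; the chloro member, -0.08 e, and the trifluoromethyl member, -0.07 e, about the same; the methyl member, 0.01 e, and the vinyl member, 0.01 e, about the same. Across the series the barrier in electronic energy above the separated molecules at ωB97M-V/def2-TZVP//B3LYP-D3(BJ)/def2-SVP in the gas phase shows no usable straight-line relation with the charge on C8 at the reactant end of the path. At the saddle point the same atom gives a new list: in rising order of the charge on C8 at the transition state: the bromo member, 0.01 e, and the hydrogen member, 0.01 e, about the same; the chloro member, 0.07 e, and the trifluoromethyl member, 0.09 e, about the same; the vinyl member, 0.18 e, and the methyl member, 0.19 e, about the same. Does the charge on C8 at the transition state go along with the barrier?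

Among the six members, in seven of the ten pairs that differ in both, the lower barrier in electronic energy above the separated molecules at ωB97M-V/def2-TZVP//B3LYP-D3(BJ)/def2-SVP in the gas phase goes with the more positive charge on C8 at the transition state, in the other three with the less positive: the two do not go one way together; in two further pairs the barrier differs though that charge does not.

Now we turn to O2, the oxygen that takes up the new bond to C8. The calculation places -0.42 e on O2 at the transition state of the methyl member and -0.37 e on O2 at the transition state of the trifluoromethyl member. Beside these stand -0.39 e on O2 at the transition state of the hydrogen member and -0.42 e on O2 at the transition state of the vinyl member. The remaining two members have -0.40 e on O2 at the transition state of the bromo member and -0.40 e on O2 at the transition state of the chloro member. Does the charge on O2 at the transition state go along with the barrier?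

Among the six members, in every pair that differs in both, the lower barrier in electronic energy above the separated molecules at ωB97M-V/def2-TZVP//B3LYP-D3(BJ)/def2-SVP in the gas phase goes with the more negative charge on O2 at the transition state; in six further pairs the barrier differs though that charge does not.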